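The bonds to be made and broken come straight off the labels in `C[C:2]1(C)[CH:3]=[CH:9][CH:5]=[C:7](c2cccc(F)c2)[S:8]1>>C[C:2](C)=[CH:3]/[CH:9]=[CH:5]\[C:7](c1cccc(F)c1)=[S:8]`. The step drawn here, read from left to right, is a six-electron ring opening of a 2H-thiopyran, in which the bond from sulfur to the saturated ring carbon breaks, to an open-chain thiocarbonyl compound with a cis middle double bond. S8-C2 is the one link that is cut, and no link forms between atoms that were apart in the starting ring. The reactant is a six-membered ring of S8, C2, C3, C9, C5 and C7, with sulfur joined to both C2 and C7. C2 carries two methyl groups. C3, C9 and C5 each carry one hydrogen. C7 carries a phenyl ring with a fluorine meta to the bond to C7. The ring holds two carbon-carbon double bonds, C3-C9 and C5-C7, joined through the single bond C9-C5. The product is an open chain with sulfur at one end. S8-C7 rises to a double bond, and sulfur now has C7 as its one neighbour, a thiocarbonyl group attached to the fluorophenyl ring. C2-C3 rises to a double bond, and C2 is now an alkene carbon bearing its two methyl groups. C9-C5 rises to a double bond, the cis one in the middle of the chain. C3-C9 drops to a single bond, and C5-C7 drops to a single bond. On geometries from B3LYP-D3(BJ)/def2-SVP throughout: electronic energies in the gas phase, with barriers from the reactant at its lowest located minimum. From B3LYP/def2-SVP to B3LYP-D3(BJ)/def2-SVP this step's barrier goes from 24.9 kcal/mol to 25.3 kcal/mol: by +0.4 kcal/mol. Its class, 290 steps computed alike, has a median of +0.1 kcal/mol for that change, with eight of ten from -0.1 kcal/mol to +0.5 kcal/mol: this step lies inside that span. At +0.1 kcal/mol the class's median move adds little, so the allowance matters most; for a next step computed alike expect the barrier at B3LYP-D3(BJ)/def2-SVP within 0.4 kcal/mol of its barrier at B3LYP/def2-SVP plus the class's median: for eight of ten or more of the counted steps the allowance was enough. By themselves this step's two barriers differ by 0.4 kcal/mol; the median puts the sum at 25.0 kcal/mol, a distance of 0.3 kcal/mol: within the allowance. This step is one of the 290 steps counted. This step's barrier is better taken from ωB97M-V/def2-TZVP, which on the same geometries gives 33.0 kcal/mol.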